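How do the bonds change in the step `c1([C@](C)([CH2:6])NC(=O)[C@@H]2CCN2S(=O)(=O)c2cc(cc(c2)Cl)Cl)ccc(OC)cc1.COC([CH:7]=[CH2:2])=O>>[CH2:2]([CH2:6][C@](C)(NC(=O)[C@H]1N(S(c2cc(Cl)cc(c2)Cl)(=O)=O)CC1)c1ccc(cc1)OC)[CH:7]C(=O)OC`, and how high is its barrier?

C6 is a methylene carbon with an unpaired electron. It is bonded to a quaternary carbon that carries a methyl group, an amide nitrogen and a benzene ring with a methoxy group. The amide carbonyl sits on a four-membered ring containing nitrogen, and that ring nitrogen bears a dichlorophenylsulfonyl group. In the methyl acrylate, C2 is the alkene carbon with only hydrogens on it, while its neighbour C7 bears the ester group.

The step is an addition of a carbon radical to an alkene that bears an acceptor group.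

C6-C2 forms as a new bond, no bond breaks, and C2-C7 falls to a single bond. In the product as drawn, the unpaired electron sits on C7, beside the ester group.

Two questions about geometry are open. How close are C6 and C2 at the saddle point, and how long is C2-C7 in that same structure? The calculation yields C6-C2 at 2.35 Å at the saddle point and a C2-C7 distance of 1.35 Å in the transition state. For comparison, the alkene bond has C2-C7 of length 1.32 Å at the path's reactant end and a C2-C7 distance of 1.48 Å at the path's product end. The new bond has C6-C2 measuring 1.56 Å at the path's product end.

That leaves the energies: how large is the barrier, and where does the step finish? For these, the measure is gas-phase electronic energy, from the two partners' complex. The origin of structures and energies is OrbMol v2, which is a neural network potential. The computation returns a barrier of 3.5 kcal/mol. For the step as a whole, there is a -29.4 kcal/mol reaction energy from start to end of the path. The barrier is counted from a single conformer and arrangement of the partners, and a lower one is not ruled out. The potential imitates ωB97M-V with def2-TZVPD. The drawing leaves out a hydrogen bond from a hydrogen on nitrogen of the substrate to a carbonyl oxygen of the methyl acrylate, present at the end.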